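On seeing `C[c:3]1[n:1][n:5][cH:8][n:4][n:6]1.COB(OC)[C:11]#[CH:2]>>COB(OC)[C:11]1=[CH:2][C@@H:8]2[N:5]=[N:1][C@@:3]1(C)[N:6]=[N:4]2`, the forecaster judged the ring with its four nitrogens to be strongly electron poor. As drawn, from left to right, this step is a Diels-Alder reaction of an azine with an alkyne. Partner A is `C[c:3]1[n:1][n:5][cH:8][n:4][n:6]1`, which bears N1, C3, N4, N5, N6 and C8, and partner B is `[CH:2]#[C:11]B(OC)OC`, which bears C2 and C11.

The ring of partner A has six members, with N1 bonded to C3 and N5, and N4 bonded to C8 and N6. C3 carries the methyl group, C8 carries a hydrogen, C11 carries the boron with its two methoxy groups, and C2 is the end carbon of the alkyne. Two new carbon-carbon bonds form, C3-C11 and C8-C2. The drawn product is bicyclic, with C3 and C8 as bridgeheads and three bridges between them: N1-N5, N6-N4 and C11-C2, each drawn as a double bond.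

The forecaster reasoned that the useful orbital interaction would run from the filled pi orbital of the alkyne to the empty pi orbital of the ring. It argued that the boron group would make the alkyne a rather poor donor, and it expected the stiff linear shape of the alkyne to add to the cost. Both effects should push the barrier upward. The forecaster reasoned that the methyl group on C3 and the boron group on C11 would hold C3-C11 back. It expected the unsubstituted pair C8 and C2 to make the shorter bond, and it thought that the pull of boron on the alkyne would add to that. The forecaster concluded that the transition state would be central, midway between reactants and adduct.

Three things matter to anyone planning this step: how high the climb is, how long the new bonds are at the top, and how far along the top lies.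

The calculation locates a saddle point with a single imaginary frequency of 492i cm-1, and the path has a single stage. For the energies, unless something else is named, barriers are counted from the complex of the two partners and given in electronic energy, in the gas phase, at ωB97M-V/def2-TZVP//B3LYP-D3(BJ)/def2-SVP. Over the whole step, the calculation finds a reaction energy that comes to -26.9 kcal/mol between the minima at the two ends of the path, in electronic energy at ωB97M-V/def2-TZVP//B3LYP-D3(BJ)/def2-SVP in the gas phase. Both partners have to bend to reach the saddle point. Bending costs 19.7 kcal/mol of electronic energy to distort partner A into its transition-state shape at B3LYP-D3(BJ)/def2-SVP in the gas phase and 9.7 kcal/mol of electronic energy to distort partner B into its transition-state shape at B3LYP-D3(BJ)/def2-SVP in the gas phase. Against that stands an electronic interaction energy of -19.2 kcal/mol between the two distorted partners at the transition state at B3LYP-D3(BJ)/def2-SVP in the gas phase. For the climb itself, one set of structures, the saddle point and the minima on both sides as optimised at B3LYP-D3(BJ)/def2-SVP, gives a barrier in electronic energy above the complex of the two partners in the gas phase of 20.9 kcal/mol at B3LYP-D3(BJ)/def2-SVP, 19.3 kcal/mol at B3LYP-D3(BJ)/6-31G(d), 21.6 kcal/mol at B3LYP-D3(BJ)/def2-TZVP, 17.3 kcal/mol at PBE0-D3(BJ)/def2-TZVP and 23.1 kcal/mol at ωB97M-V/def2-TZVP. The blind forecast of 23.0 kcal/mol for the barrier in electronic energy above the complex of the two partners at ωB97M-V/def2-TZVP//B3LYP-D3(BJ)/def2-SVP in the gas phase turned out 0.1 kcal/mol too low, which counts as a hit.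

Now the geometry at the top. The optimised structure has a C3-C11 distance of 2.34 Å at the transition state, set against a C3-C11 distance of 1.51 Å at the product end of the path. The blind forecast of 2.45 Å for C3-C11 at the transition state turned out 0.11 Å too long, which counts as a hit. The second new bond shows a C8-C2 distance of 2.02 Å, set against a C8-C2 distance of 1.48 Å at the product end of the path. The blind forecast of 2.15 Å for C8-C2 at the transition state turned out 0.13 Å too long, which counts as a hit.

The bonds can also be read by their electron count. Here by bond order is meant the Wiberg bond order in the IAO basis, by charge the IAO charge, at B3LYP-D3(BJ)/def2-SVP. The saddle point has C3-C11 with a bond order of 0.26 at the transition state and C8-C2 with a bond order of 0.40.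

Next, the three bridges of the product. The ring at the saddle point shows N1-N5 with a bond order of 1.61 at the transition state and N6-N4 with a bond order of 1.59. The alkyne unit shows C11-C2 with a bond order of 2.45.

The motion across the top can be split up as well. Of the stretching of the two forming bonds in the imaginary mode, C3-C11 makes up 27%. Of the stretching of the two forming bonds in the imaginary mode, C8-C2 makes up 73%.

How far along is the top, then? C3-C11 has made 26% of its change in bond order at the transition state, and C8-C2 has made 38% of its change in bond order. On average the two forming bonds stand at 32% of their change in bond order, with a synchronicity of 0.80 at the transition state. The blind forecast that the transition state would be central does not hold: the saddle point is early.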